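What lay before the forecaster in this case was the drawn reaction, the bonds that change, the level and the medium, and no number of the calculation lay within its sight. The reaction as drawn is `[NH:9]=[NH:3].Cc1ccc(/[CH:1]=[N:7]/C)cc1>>Cc1ccc([CH2:1][NH:7]C)cc1.[N:9]#[N:3]`. As drawn, from left to right, this step is a transfer of two hydrogens from cis-diimide to an imine. Partner A is `[NH:9]=[NH:3]`, which bears H3, N3, H9 and N9, and partner B is `C/[N:7]=[CH:1]/c1ccc(C)cc1`, which bears C1 and N7. In partner A, H9 is bonded to N9 and H3 to N3, and a double bond joins N9 to N3. In partner B, C1 carries a benzene ring that bears a methyl group, N7 carries a methyl group of its own, and a double bond joins C1 to N7. Reading across the arrow, H9-C1 and H3-N7 form, H9-N9 and N3-H3 break, N9-N3 rises to a triple bond, and C1-N7 drops to a single bond. The products as drawn are `CNCc1ccc(C)cc1` and `N#N`.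

From these structures the forecaster reasoned that H3 would travel to the basic nitrogen N7 as something proton-like. It reasoned that H9 would travel to the electrophilic carbon C1 as something hydride-like. The forecaster argued that the methyl group on N7 should raise the basicity of that nitrogen, so that the transfer of H3 should run ahead and H3-N7 should be short and still forming. The forecaster thought that the aryl ring on C1 would stabilise the imine ground state, so that the transfer of H9 should lag and H9-N9 should be only modestly stretched. The forecaster reasoned that the release of dinitrogen should keep the transition state from lying past the midpoint. It reasoned that the lag between the two transfers and the need to bend partner A should keep it from being very early, and it concluded that the saddle point would be central. The forecaster judged that the barrier should come from breaking H9-N9 and N3-H3 while the reacting atoms line up in a ring, and that the conjugated aryl imine should add to it.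

What the calculation gives starts with the path itself. It locates a saddle point with a single imaginary frequency of 1010i cm-1, and the path has a single stage. Within the motion at that point, of the stretching of the four forming and breaking bonds in the imaginary mode, H3-N7 makes up 47%, and of the stretching of the four forming and breaking bonds in the imaginary mode, N3-H3 makes up 34%. The two bonds at H9 complete the motion: of the stretching of the four forming and breaking bonds in the imaginary mode, H9-C1 makes up 12%, and of the stretching of the four forming and breaking bonds in the imaginary mode, H9-N9 makes up 7%.

For the hydrogen arriving at N7, the optimised structure has an H3-N7 distance of 1.02 Å at the product end of the path and an H3-N7 distance of 1.39 Å at the transition state. The forecast of 1.35 Å for H3-N7 is 0.04 Å shorter than the calculated value and counts as a hit. In partner A the computed geometry has an H9-N9 distance of 1.06 Å at the reactant end of the path and an H9-N9 distance of 1.14 Å at the transition state. The forecast of 1.20 Å for H9-N9 is 0.06 Å longer than the calculated value and counts as a hit. N3-H3 at the transition state, 1.20 Å, is longer than H9-N9, 1.14 Å. At the carbon, the structure has an H9-C1 distance of 1.70 Å at the transition state.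

Bond order and charge give a second view of the same structure: charges are IAO charges and bond orders are Wiberg bond orders in the IAO basis, at B3LYP-D3(BJ)/def2-SVP. The bond order of H9-C1 at the transition state, 0.19, is smaller than that of H3-N7, 0.34, and the bond order of H9-N9 at the transition state, 0.71, is larger than that of N3-H3, 0.57. For H9, H9-N9 stands at 20% of its change in bond order at the transition state, and H9-C1 stands at 18% of its change in bond order. H9-N9 and H9-C1 are about equally far along at the transition state. For H3, N3-H3 stands at 32% of its change in bond order at the transition state, and H3-N7 stands at 32% of its change in bond order. At the transition state, N3-H3 and H3-N7 are about equally far along. The four forming and breaking bonds have made 25% of their change in bond order on average at the transition state, with a synchronicity of 0.83 at the transition state. The blind forecast that the transition state would be central does not hold: the saddle point is early.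

Charge passes between the two molecules at this point: partner A has given up 0.09 e of charge at the transition state, and partner B has taken up 0.09 e of charge at the transition state. The frontier orbitals of the two partners add one comparison: the gap from the HOMO of partner B to the LUMO of partner A at B3LYP-D3(BJ)/def2-SVP, 4.9 eV, is smaller than the gap from the HOMO of partner A to the LUMO of partner B at B3LYP-D3(BJ)/def2-SVP, 5.4 eV.

The energies come next, beginning with what each partner pays to reach its shape at the saddle point. Unless something else is named, an energy here is an electronic energy at ωB97M-V/def2-TZVP on geometries from B3LYP-D3(BJ)/def2-SVP in the gas phase, and a barrier is counted from the complex of the two partners. The electronic distortion energy of partner B at B3LYP-D3(BJ)/def2-SVP in the gas phase, 4.6 kcal/mol, is smaller than that of partner A, 12.1 kcal/mol. Against these distortions stands an electronic interaction energy of -23.2 kcal/mol between the two distorted partners at the transition state at B3LYP-D3(BJ)/def2-SVP in the gas phase. The step as a whole has a reaction energy in electronic energy between the minima at the two ends of the path at ωB97M-V/def2-TZVP//B3LYP-D3(BJ)/def2-SVP in the gas phase that comes to -65.8 kcal/mol. In the calculation, keeping the structures of the saddle point and of the minima on both sides as B3LYP-D3(BJ)/def2-SVP gave them, the barrier in electronic energy above the complex of the two partners in the gas phase is 3.9 kcal/mol at B3LYP-D3(BJ)/def2-SVP, 6.5 kcal/mol at B3LYP-D3(BJ)/6-31G(d), 6.1 kcal/mol at B3LYP-D3(BJ)/def2-TZVP, 9.1 kcal/mol at ωB97X-D/def2-TZVP and 10.0 kcal/mol at ωB97M-V/def2-TZVP. The blind forecast of 22.0 kcal/mol for the barrier in electronic energy above the complex of the two partners at ωB97M-V/def2-TZVP//B3LYP-D3(BJ)/def2-SVP in the gas phase lies 12.0 kcal/mol over the calculated value.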